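`N#Cc1ccc([C@H:9]2[CH2:6][CH:8]=[N:7]2)cc1`

On C9 of the four-membered ring sits a phenyl ring that carries a cyano group in the para position; C9 also bears one hydrogen and is a stereocentre as drawn. Its two ring neighbours are C6, a methylene carbon, and N7, the ring nitrogen. N7 is joined by a double bond to C8, which bears one hydrogen and closes the ring through its single bond to C6. The step as drawn is `N#Cc1ccc([C@H:9]2[CH2:6][CH:8]=[N:7]2)cc1>>N#Cc1ccc(/[CH:9]=[N:7]/[CH:8]=[CH2:6])cc1`. Reading the two sides against each other gives the changes. The reactant holds a four-membered ring and the product holds none, so a ring bond has to break. C6 and C9 are bonded on the left and apart on the right: C6-C9 breaks. N7-C9 and C6-C8 are single on the left and double on the right, and C8-N7 is double on the left and single on the right. The four atoms then stand in one open chain, C6, C8, N7, C9, with two double bonds separated by the single bond C8-N7. C6 is now a methylene end. C9 keeps its hydrogen and its aryl group, and its stereocentre is gone. The product is drawn with the aryl group and C8 trans across N7-C9. The phenyl ring and the cyano group are drawn alike on both sides, and no atom enters or leaves, so reactant and product are isomers. The question is how high the pass lies for this ring opening.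

No structure was relaxed in a solvent: each number there rests on single points at the gas-phase geometries and is set against the gas phase; energies are electronic, at B3LYP-D3(BJ)/def2-SVP, the barrier counted from the minimum at the reactant end of the path; 0.5 kcal/mol or less counts as about the same. The ring opening has a barrier of 26.4 kcal/mol in the gas phase. With the conductor-like model, acetonitrile raises the barrier by 0.7 kcal/mol; toluene raises it by 0.4 kcal/mol: the second counts as about the same as in the gas phase. With SMD, acetonitrile raises the barrier by 1.5 kcal/mol; toluene raises it by 1.1 kcal/mol. Between the conductor-like model and SMD the barrier differs most for acetonitrile: by 0.8 kcal/mol, SMD's being the higher. By charge is meant the IAO charge. The labelled atoms are the ring methylene carbon C6, the ring carbon C8 that bears one hydrogen, the ring nitrogen N7 and the aryl-bearing carbon C9; at them C6-C9 breaks, C6-C8 and N7-C9 each rise to a double bond, and C8-N7 drops to a single bond. The labelled atoms bear about as much charge, whatever its sign, at the transition state as at the reactant end of the path. Of every 100 steps computed alike whose labelled atoms bear about as much charge, signs aside, at the transition state, acetonitrile in the conductor-like model lowers the barrier in 48, leaves it about the same in 35 and raises it in 17: this step is one of the 17 with the higher barrier; in SMD acetonitrile raises this step's barrier.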